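`[H]/N=[C:3](/C)[O:2][CH:9]1C(C)[CH2:6]1`

A methyl group and a doubly bonded imine nitrogen with its hydrogen sit on C3, and O2 joins C3 to C9, a carbon of a cyclopropane ring, in the step `[H]/N=[C:3](/C)[O:2][CH:9]1C(C)[CH2:6]1>>[H]/N=[C:3](/C)[CH2:6]C(C)[CH:9]=[O:2]`. The class of this step gathers steps that start from one molecule, drawn from two public data sets and recomputed alike, in each of which, as here, a carbon-carbon bond forms, a carbon-carbon bond breaks, a carbon-oxygen bond breaks and a carbon-oxygen single bond becomes a double bond. Of a structure only the changing bonds, and which of them have an atom in common, decide on membership; 10 non-hydrogen atoms is the largest member's size. The reactant is an O-cyclopropyl imidate, with C3 as the imidate carbon. C9 bears one hydrogen and O2, and it has two ring neighbours: C6, a methylene carbon, and a ring carbon that bears a methyl group and one hydrogen. That methyl-bearing carbon is also bonded to C6, which closes the three-membered ring of the reactant. In the step, C3-O2 breaks and C9-C6 breaks, and the three-membered ring opens. C6-C3 forms, and C9-O2 rises to a double bond. At the saddle point the reacting atoms C3, O2, C9 and C6 form a ring of four atoms. The product `[H]/N=[C:3](/C)[CH2:6]C(C)[CH:9]=[O:2]` is open-chain, and a carbon chain now runs from C3 through C6 and the methyl-bearing carbon to C9. C3 bears C6 in place of O2, and C9 is an aldehyde carbon with O2 as its carbonyl oxygen. Gas phase, electronic energies, barriers from the minimum at the reactant end of the path; the geometries come from B3LYP-D3(BJ)/def2-SVP. This step's barrier is 78.4 kcal/mol at B3LYP/def2-SVP and 76.4 kcal/mol at B3LYP-D3(BJ)/def2-SVP: it moves by -2.0 kcal/mol. For that change the class's median is -1.2 kcal/mol over 107 steps computed alike; eight of ten lie between -2.2 kcal/mol and -0.3 kcal/mol; this step lies inside that span. A next step of this class computed alike: its barrier at B3LYP/def2-SVP plus the class's median, give or take 1.0 kcal/mol, is what to expect at B3LYP-D3(BJ)/def2-SVP: it held in eight of ten or more of these steps. If nothing is added, this step's barrier at B3LYP/def2-SVP is 2.0 kcal/mol off the one at B3LYP-D3(BJ)/def2-SVP; the sum with the median, 77.2 kcal/mol, is 0.8 kcal/mol off, within the allowance. This step is itself among the 107 steps counted.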